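Starting from the drawings. The 4-pyridyl member is `CO[c:7]1[cH:2][cH:8]o[cH:9]1.c1cc(C[CH:5]=[O:6])ccn1>>CO[C:7]1=[CH:2][C@@H:8]2O[C@H:9]1[O:6][C@@H:5]2Cc1ccncc1`, and the fluoro member is `CO[c:7]1[cH:2][cH:8]o[cH:9]1.FC[CH:5]=[O:6]>>CO[C:7]1=[CH:2][C@@H:8]2O[C@H:9]1[O:6][C@@H:5]2CF`. The furan `CO[c:7]1[cH:2][cH:8]o[cH:9]1` is the same partner in both. It carries a methoxy group on C7, and C7 is not one of the atoms that takes a new bond. C8 and C9 are the two ring carbons bonded to the ring oxygen, and these are the furan's reacting ends. C2 sits between C7 and C8.

On the aldehyde side, the reacting pair is C5 and O6. The one change sits on the methylene carbon attached to C5: a 4-pyridyl ring in `O=CCc1ccncc1`, a fluorine in `O=CCF`. The changed group therefore stands on no reacting atom, but on the carbon next to one.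

Two bonds form, C8-C5 and C9-O6. C5-O6 drops to a single bond, and C2-C7 rises to a double bond.

Open questions: what does swapping the group on that methylene do to the barrier, and what happens at the transition state? Unless the sentence names something else, read every energy as electronic energy at ωB97M-V/def2-TZVP on geometries from B3LYP-D3(BJ)/def2-SVP in the gas phase and every barrier as measured from the separated molecules. In the calculation, from the fluoro member to the 4-pyridyl member the barrier in electronic energy above the separated molecules at ωB97M-V/def2-TZVP//B3LYP-D3(BJ)/def2-SVP in the gas phase goes up by 1.8 kcal/mol, from 20.7 kcal/mol to 22.5 kcal/mol.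

Now the transition states. The changed group stands on the carbon beside C5. The bond to look at to begin with is C8-C5, then C9-O6. Bond orders are Wiberg bond orders in the IAO basis, at B3LYP-D3(BJ)/def2-SVP. Which of the two new bonds has come further in each member? C8-C5 is further along than C9-O6 at the transition state of the 4-pyridyl member, and C8-C5 is further along than C9-O6 at the transition state of the fluoro member.

How far has each bond come, and how evenly do they move? Side by side, the two members are about the same in the mean share of their change in bond order that the two forming bonds have made, the share of its change in bond order that C8-C5 has made, the share of its change in bond order that C9-O6 has made and the synchronicity, all at the transition state. Where on the path does the saddle point stand? The transition state is central in both members.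

And where does the step end? Comparing the two products with their starting molecules, the reaction energy in electronic energy between the separate, relaxed molecules of the two sides at ωB97M-V/def2-TZVP//B3LYP-D3(BJ)/def2-SVP in the gas phase for the fluoro member, -6.5 kcal/mol, and that for the 4-pyridyl member, -5.8 kcal/mol, are about the same.

Back to the barriers, now on the geometry optimisation's own energies: the barrier in electronic energy above the separated molecules at B3LYP-D3(BJ)/def2-SVP in the gas phase for the fluoro member, 18.2 kcal/mol, and that for the 4-pyridyl member, 19.1 kcal/mol, are about the same.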